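Student: How much of this ring closure can be worked out from the structures alone, and how close does that reasoning come to the calculation?

Tutor: Let us go through it patiently, and begin with a forecaster who could see the drawn molecules, the bonds that change, the level, the medium and what was asked. It could see no number from the calculation: no energy, no distance, no charge. This is the reaction that lay in front of it: `CC(C)[N:3]=[N+:6]=[N-:1].C[C:7](C)=[CH:5]CC#N>>CC(C)[N:3]1[N:6]=[N:1][C@@H:5](CC#N)[C:7]1(C)C`.

The step drawn here, read from left to right, is a 1,3-dipolar cycloaddition of an azide to an alkene.

Partner A is `CC(C)[N:3]=[N+:6]=[N-:1]`, which bears N1, N3 and N6, and partner B is `C[C:7](C)=[CH:5]CC#N`, which bears C5 and C7.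

Read the drawing atom by atom. N3 carries the isopropyl group, N6 is the middle nitrogen with the formal positive charge, and N1 is the terminal nitrogen with the formal negative charge. C7 carries two methyl groups. C5 carries one hydrogen and a methylene group that ends in the cyano group. Two bonds form, N1-C5 and N3-C7. N3-N6 drops to a single bond, and C7-C5 drops to a single bond. The drawn product has a five-membered ring.

Now the reasoning. The forecaster reasoned that the alkyl groups on the alkene should help N1 approach C5. It expected a harder approach for N3, with the isopropyl group and the two methyl groups on C7 meeting in the same region of space. The forecaster concluded that N3-C7 should be the longer of the two forming bonds at the transition state. The forecaster also thought that the methyl groups at C7 should add to the intrinsic barrier of an alkyl azide and an unactivated alkene. It pictured both forming bonds as stretched past their final single-bond lengths, and it concluded that the transition state would be central, neither early nor late.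

That is the whole forecast, so now we take the calculation one item at a time. Start at the saddle point. The optimised structure has a single imaginary frequency of 380i cm-1, and the path has a single stage.

Take the bond at the substituted nitrogen next. The calculation finds an N3-C7 distance of 2.17 Å at the transition state. The forecast of 2.38 Å for N3-C7 is 0.21 Å longer than the calculated value.

Turn to the terminal nitrogen. Here the saddle point has an N1-C5 distance of 2.12 Å. The forecast of 2.12 Å for N1-C5 is exactly the calculated value and counts as a hit.

For scale, the path finishes with an N3-C7 distance of 1.48 Å at the product end of the path and an N1-C5 distance of 1.49 Å.

Distances are one measure of a bond, and there is a second one. Bond orders are Wiberg bond orders in the IAO basis and charges are IAO charges, at B3LYP-D3(BJ)/def2-SVP.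

How far have the forming bonds come? The saddle point has an N3-C7 bond order of 0.31 at the transition state and an N1-C5 bond order of 0.37. Within the azide chain stand an N3-N6 bond order of 1.45 and an N6-N1 bond order of 2.04. Between the alkene carbons stands a C7-C5 bond order of 1.48. Expressed as progress, N3-C7 has made 33% of its change in bond order, and N1-C5 has made 38% of its change in bond order. On average the two forming bonds stand at 35% of their change in bond order. The blind forecast that the transition state would be central does not hold: the saddle point is early.

What about the motion across the saddle point? In that mode, N3-C7 makes up 36% of the stretching of the two forming bonds in the imaginary mode, and N1-C5 makes up 64% of the stretching of the two forming bonds in the imaginary mode.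

Next look at the frontier orbitals of the two molecules. The calculation places the HOMO of partner A at -6.9 eV at B3LYP-D3(BJ)/def2-SVP and the LUMO of partner A at -0.7 eV at B3LYP-D3(BJ)/def2-SVP. On the other molecule it places the HOMO of partner B at -7.1 eV at B3LYP-D3(BJ)/def2-SVP and the LUMO of partner B at -0.1 eV at B3LYP-D3(BJ)/def2-SVP. Pairing them across the two molecules, the gap from the HOMO of partner B to the LUMO of partner A at B3LYP-D3(BJ)/def2-SVP, 6.4 eV, is smaller than the gap from the HOMO of partner A to the LUMO of partner B at B3LYP-D3(BJ)/def2-SVP, 6.8 eV.

Charge is the next question. Between the molecules, partner B has given up 0.06 e of charge at the transition state, and partner A has taken up 0.06 e of charge at the transition state. Atom by atom, the substituted nitrogen has -0.31 e on N3 at the reactant end of the path and -0.22 e on N3 at the transition state. The terminal nitrogen has -0.21 e on N1 at the reactant end of the path and -0.20 e on N1 at the transition state.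

Last come the energies, and one convention covers them. As a convention, unless the sentence names something else, read every energy as electronic energy at ωB97M-V/def2-TZVP on geometries from B3LYP-D3(BJ)/def2-SVP in the gas phase and every barrier as measured from the separated molecules.

Over the whole step the calculation arrives at a -32.2 kcal/mol reaction energy in electronic energy between the separate, relaxed molecules of the two sides at ωB97M-V/def2-TZVP//B3LYP-D3(BJ)/def2-SVP in the gas phase.

Now the climb itself. With the saddle point and the minima on both sides kept as optimised at B3LYP-D3(BJ)/def2-SVP, the barrier in electronic energy above the separated molecules in the gas phase comes to 11.9 kcal/mol at B3LYP-D3(BJ)/def2-SVP, 22.7 kcal/mol at B3LYP/6-31G(d), 11.5 kcal/mol at B3LYP-D3(BJ)/6-31G(d), 16.0 kcal/mol at ωB97X-D/def2-SVP and 19.0 kcal/mol at ωB97M-V/def2-TZVP. The blind forecast of 24.0 kcal/mol for the barrier in electronic energy above the separated molecules at ωB97M-V/def2-TZVP//B3LYP-D3(BJ)/def2-SVP in the gas phase lies 5.0 kcal/mol over the calculated value.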